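Read as drawn, the reactant `Cl/[CH:3]=[CH:7]/[O:2][CH2:9][CH:1]=[CH2:8]` is an ether in which O2 joins two unsaturated arms. On one side O2 carries the methylene carbon C9, which leads on to C1 and the terminal methylene C8. On the other side O2 sits on C7, and C7 is doubly bonded to C3, the carbon that bears the chlorine. The product `Cl[C@@H:3]([CH2:8][CH:1]=[CH2:9])[CH:7]=[O:2]` is an aldehyde in which C3, still carrying chlorine, is attached to C8. The new bond is therefore C3-C8, which forms, and O2-C9 breaks. Around them, C7-O2 rises to a double bond and so does C9-C1, while C3-C7 drops to a single bond, as does C1-C8. The reacting atoms make up a ring of six atoms at the transition state, and the path treated here is the boat.

What would one anticipate from these structures alone? The forecaster reasoned that the boat should lie above the alternative chair arrangement of such a ring. It thought that the chlorine on C3 would add a further increment to the barrier, and its estimate of the height was built up on those two grounds. On timing, the forecaster argued that rearrangements of this type should have the carbon-oxygen bond already stretched while the new carbon-carbon bond is still long. It reasoned that the chlorine would discourage carbon-carbon bonding at C3, so O2-C9 was expected to change before C3-C8. The forecaster judged that the transition state should be central. It expected a single pass through one transition state, with no intermediate, so that the bonds would change in one stage.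

Two conventions are needed to follow the computed path. For the energies, what follows is electronic energy at B3LYP-D3(BJ)/def2-SVP in the gas phase wherever nothing else is named, with each barrier counted from the minimum at the reactant end of the path. For the bonding, bond orders are Wiberg bond orders in the IAO basis and charges are IAO charges.

The place to examine the two ring-closing contacts is the top of the profile: 39% into the stretch of the path in which the bonds change, the electronic energy at B3LYP-D3(BJ)/def2-SVP in the gas phase stands at 29.0 kcal/mol above the minimum at the reactant end of the path; C3-C8 is 2.45 Å long (bond order 0.26), O2-C9 is 2.00 Å long (0.37). The transition state comes at 39% of the stretch of the path in which the bonds change. Regarding its position, the blind forecast that the transition state would be central holds: judged by how far the bond changes have come, the transition state is central. Comparing the two contacts at this geometry, O2-C9 is further along than C3-C8 at the transition state.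

The height itself can now be stated. The path's own level yields a barrier in electronic energy above the minimum at the reactant end of the path at B3LYP-D3(BJ)/def2-SVP in the gas phase that comes to 29.0 kcal/mol. A single-point evaluation on the same geometry returns a barrier in electronic energy above the minimum at the reactant end of the path at ωB97M-V/def2-TZVP//B3LYP-D3(BJ)/def2-SVP in the gas phase that comes to 35.3 kcal/mol. Against the first of these values, the blind forecast of 35.0 kcal/mol for the barrier in electronic energy above the minimum at the reactant end of the path at B3LYP-D3(BJ)/def2-SVP in the gas phase came out 6.0 kcal/mol too high.

How are the two bond changes distributed over the path? In the calculation, O2-C9 is half changed at 33% of the stretch of the path in which the bonds change, and C3-C8 is half changed at 58% of that stretch. The sequence: the blind forecast that O2-C9 would change before C3-C8 along the path holds: along the path O2-C9 changes before C3-C8. The forecast that the path would run in one stage holds: along the path the bonds change in one stage.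

What remains is to inspect the same two contacts close to the product end of the stretch, where C3 and C8 are the atoms to watch and O2 and C9 have separated: 98% into the stretch of the path in which the bonds change, the electronic energy at B3LYP-D3(BJ)/def2-SVP in the gas phase stands at 0.2 kcal/mol above the minimum at the reactant end of the path; C3-C8 is 1.69 Å long (bond order 0.90), O2-C9 is 2.50 Å long (0.02).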